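We change one group and nothing else: the trifluoromethoxy group of `FC(F)(F)OCC1(Cl)N=N1` becomes the difluoromethyl group of `FC(F)CC1(Cl)N=N1`. Both molecules carry a three-membered ring with two nitrogens in it, and a chlorine and a methylene on its carbon. The step we want is this one, written for the trifluoromethoxy member: `FC(F)(F)OC[C@@:3]1([Cl:2])[N:8]=[N:6]1>>FC(F)(F)OC[C:3][Cl:2].[N:8]#[N:6]`. C3-N8 breaks, C3-N6 breaks, N8 and N6 leave as dinitrogen, and C3 keeps its chlorine and its methylene. The difluoromethyl member breaks the same two bonds.

Where does our change sit? It stands on the methylene carbon, and that carbon is next to C3. The atoms that lose bonds are C3, N6 and N8. The changed group sits on an atom outside that set.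

That leaves us with questions for the board. How high is the barrier in each member? Does a group on the methylene reach the two ring bonds at C3, and does it reach them alike? Where does each step end?

For the energies, barriers are counted from the reactant at its lowest located minimum; unless something else is named they are given in electronic energy, in the gas phase, at ωB97M-V/def2-TZVP//B3LYP-D3(BJ)/def2-SVP. In the calculation, going from the trifluoromethoxy member to the difluoromethyl member raises the barrier in electronic energy above the reactant at its lowest located minimum at ωB97M-V/def2-TZVP//B3LYP-D3(BJ)/def2-SVP in the gas phase by 4.2 kcal/mol, from 31.4 kcal/mol to 35.6 kcal/mol.

With the barriers on the board, we look at each member's transition state and take the ring bonds one at a time. The bond orders are of Wiberg's kind, in the IAO basis, at B3LYP-D3(BJ)/def2-SVP. We take C3-N8 and ask how far it has come in each member. The share of its change in bond order that C3-N8 has made at the transition state of the trifluoromethoxy member, 50%, is larger than that at the transition state of the difluoromethyl member, 34%. Then the other ring bond at C3: how far has C3-N6 come? The share of its change in bond order that C3-N6 has made at the transition state of the difluoromethyl member, 49%, is larger than that at the transition state of the trifluoromethoxy member, 35%.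

Now the two ring bonds as a pair: the two members are about the same in the mean share of their change in bond order that the two breaking bonds have made and the synchronicity, all at the transition state. And where on the path do the transition states stand? The transition state is central in both members.

We follow each step to its end, once the dinitrogen has left. The reaction energy in electronic energy between the separate, relaxed molecules of the two sides at ωB97M-V/def2-TZVP//B3LYP-D3(BJ)/def2-SVP in the gas phase for the trifluoromethoxy member, 5.5 kcal/mol, is lower than that for the difluoromethyl member, 9.5 kcal/mol. One more view of the two barriers comes from the method that gave the geometries: the barrier in electronic energy above the reactant at its lowest located minimum at B3LYP-D3(BJ)/def2-SVP in the gas phase for the difluoromethyl member, 34.7 kcal/mol, is higher than that for the trifluoromethoxy member, 31.8 kcal/mol.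

Does the share of C3-N8 go along with the barrier in this pair?

In this pair the lower barrier in electronic energy above the reactant at its lowest located minimum at ωB97M-V/def2-TZVP//B3LYP-D3(BJ)/def2-SVP in the gas phase goes with the larger share of its change in bond order that C3-N8 has made at the transition state.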